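Let us put the two molecules on the board: the diene `C[C:5]1=[CH:9][CH:7]=[CH:6]C1` and the aldehyde `C1COC([CH:1]=[O:8])O1`. All four paths we want to discuss start from this same pair. In the diene, C5 carries the methyl group and is double-bonded to C9, C7 is double-bonded to C6, and a ring methylene links C5 and C6 to close the five-membered ring. In the aldehyde, C1 is double-bonded to O8 and also carries a five-membered ring holding two oxygens.

The carbon-oxygen double bond can add across C5 and C6 in two ways. One way goes by the name meta, where C6-C1 forms and C5-O8 forms, as drawn in `C[C:5]1=[CH:9][CH:7]=[CH:6]C1.C1COC([CH:1]=[O:8])O1>>C[C@@:5]12C[C@@H:6]([CH:7]=[CH:9]1)[C@@H:1](C1OCCO1)[O:8]2`. The other way goes by the name ortho, where C5-C1 forms and C6-O8 forms, as drawn in `C[C:5]1=[CH:9][CH:7]=[CH:6]C1.C1COC([CH:1]=[O:8])O1>>C[C@:5]12C[C@H:6]([CH:7]=[CH:9]1)[O:8][C@@H:1]2C1OCCO1`. In both ways C7-C9 rises to a double bond, and C1-O8 drops to a single bond, as do the two diene bonds C6-C7 and C5-C9.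

Each way then splits by name into an endo and an exo path, with the same bonds made and a different arrangement at the new centres. The meta pair ends in `C[C@]12C=C[C@H](C1)[C@@H](C1OCCO1)O2` and `C[C@]12C=C[C@H](C1)[C@H](C1OCCO1)O2`, the ortho pair in `C[C@@]12C=C[C@@H](C1)O[C@@H]2C1OCCO1` and `C[C@@]12C=C[C@@H](C1)O[C@H]2C1OCCO1`. In all four, the reacting atoms form a ring of six atoms at the transition state. That leaves us three questions on the board. What do the four saddle points look like? How high is each barrier? And what do the products add to the picture?

We need a yardstick for the bonds, and here it is: the bond orders are of Wiberg's kind, in the IAO basis, at B3LYP-D3(BJ)/def2-SVP. With that in hand, we start on the meta side. The endo meta path has C6-C1 at 1.91 Å and C5-O8 at 2.23 Å at the transition state of the endo meta path. Reading the progress of those two bonds, C6-C1 stands at 54% of its change in bond order, and C5-O8 stands at 26% of its change in bond order. Its exo partner has C6-C1 at 1.92 Å and C5-O8 at 2.22 Å at the transition state of the exo meta path. Here C6-C1 stands at 55% of its change in bond order, and C5-O8 stands at 27% of its change in bond order.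

Now we cross to the ortho side, where the two new bonds sit on the opposite diene ends. The optimised structure of the endo ortho path has C5-C1 at 1.94 Å and C6-O8 at 2.13 Å at the transition state of the endo ortho path. For this structure, C5-C1 stands at 53% of its change in bond order, and C6-O8 stands at 33% of its change in bond order. The exo ortho path shows C5-C1 at 1.99 Å and C6-O8 at 2.09 Å at the transition state of the exo ortho path. In this last structure, C5-C1 stands at 53% of its change in bond order, and C6-O8 stands at 36% of its change in bond order.

Time for the energies, and one convention covers them: unless the sentence names something else, read every energy as electronic energy at ωB97M-V/def2-TZVP on geometries from B3LYP-D3(BJ)/def2-SVP in the gas phase and every barrier as measured from the separated molecules. Side by side in the calculation, the four paths stand in rising order of the barrier in electronic energy above the separated molecules at ωB97M-V/def2-TZVP//B3LYP-D3(BJ)/def2-SVP in the gas phase: the endo meta path, 10.4 kcal/mol; the exo meta path, 11.7 kcal/mol; the endo ortho path, 13.5 kcal/mol; the exo ortho path, 15.8 kcal/mol. Looking inside the meta pair, the barrier in electronic energy above the separated molecules at ωB97M-V/def2-TZVP//B3LYP-D3(BJ)/def2-SVP in the gas phase of the exo meta path lies 1.3 kcal/mol above that of the endo meta path. The endo meta path is favoured over the exo meta path, of the paths computed. Comparing the two endo paths across the fork, the barrier in electronic energy above the separated molecules at ωB97M-V/def2-TZVP//B3LYP-D3(BJ)/def2-SVP in the gas phase of the endo meta path lies 3.1 kcal/mol below that of the endo ortho path.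

Back to the saddle points for a moment: where does each one stand along its path? The transition state is central in all four paths. And which of the two new bonds has come further in each? C6-C1 is further along than C5-O8 at the transition state of the endo meta path, and at the transition state of the exo meta path, C6-C1 is further along than C5-O8. On the ortho side, at the transition state of the endo ortho path, C5-C1 is further along than C6-O8, and at the transition state of the exo ortho path, C6-O8 is less advanced than C5-C1.

We finish with the products of the four paths, and for these the calculation has in rising order of the reaction energy in electronic energy between the separate, relaxed molecules of the two sides at ωB97M-V/def2-TZVP//B3LYP-D3(BJ)/def2-SVP in the gas phase: the exo meta path, -19.1 kcal/mol, and the endo meta path, -18.3 kcal/mol, about the same; the exo ortho path, -16.6 kcal/mol, and the endo ortho path, -16.2 kcal/mol, about the same. Does the reaction energy go along with the barrier here? Among the four paths, in every pair that differs in both, the lower barrier in electronic energy above the separated molecules at ωB97M-V/def2-TZVP//B3LYP-D3(BJ)/def2-SVP in the gas phase goes with the lower reaction energy between the separate, relaxed molecules of the two sides; in two further pairs the barrier differs though the reaction energy does not.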